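`CO[C:3](=O)[C@:1]1(C)[CH:6]=[CH:7][C:8](OC(C)C)=[CH:9]1`

What sits where? C1 is a ring carbon that carries a methyl group and the ester group, attached through its carbonyl carbon C3. C1 has two ring neighbours, C6 and C9, and C9 is bonded to C8, which bears the isopropoxy group. The change as drawn is `CO[C:3](=O)[C@:1]1(C)[CH:6]=[CH:7][C:8](OC(C)C)=[CH:9]1>>CO[C:3](=O)[C@@H:9]1[C:1](C)=[CH:6][CH:7]=[C:8]1OC(C)C`. C3-C9 forms and C3-C1 breaks, C1-C6 rises to a double bond and C8-C7 rises to a double bond, while C9-C8 drops to a single bond and C7-C6 drops to a single bond. As drawn, from left to right, this step is a [1,5]-sigmatropic shift of an acyl group around a cyclopentadiene ring.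

What would one expect from these structures? The forecaster reasoned that the empty pi orbital of the carbonyl carbon could accept electron density from the diene in a bridging transition state. It reasoned that the isopropoxy group on C8 would push electron density into the diene and assist the ester. It concluded that the ester should migrate far more easily than a methyl group would. The forecaster argued that the product would exchange a quaternary centre bearing methyl and ester for a tertiary centre bearing hydrogen and ester. It expected the methyl group to stabilise its new alkene. It judged that the conjugation of the diene with the enol ether oxygen would be preserved. It concluded that the step should run downhill.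

What must be fixed before a height means anything? Energies are given in electronic energy at ωB97M-V/def2-TZVP//B3LYP-D3(BJ)/def2-SVP in the gas phase, unless something else is named, and a barrier is counted from the reactant at its lowest located minimum. How high is the saddle point, then? The calculation finds a 33.2 kcal/mol barrier in electronic energy above the reactant at its lowest located minimum at ωB97M-V/def2-TZVP//B3LYP-D3(BJ)/def2-SVP in the gas phase. The blind forecast of 27.0 kcal/mol for the barrier in electronic energy above the reactant at its lowest located minimum at ωB97M-V/def2-TZVP//B3LYP-D3(BJ)/def2-SVP in the gas phase was 6.2 kcal/mol too low.

Does that height depend on the kind of energy? Adding the vibrational ground state leaves a 31.9 kcal/mol barrier in electronic energy with zero-point energy above the reactant at its lowest located minimum at ωB97M-V/def2-TZVP//B3LYP-D3(BJ)/def2-SVP in the gas phase. The next kind brings a 31.7 kcal/mol barrier in enthalpy above the reactant at its lowest located minimum at ωB97M-V/def2-TZVP//B3LYP-D3(BJ)/def2-SVP in the gas phase. With harmonic vibrations, the free energy comes out as a 32.9 kcal/mol barrier in free energy (harmonic, 1 atm) above the reactant at its lowest located minimum at ωB97M-V/def2-TZVP//B3LYP-D3(BJ)/def2-SVP in the gas phase. The other standard state brings a 32.9 kcal/mol barrier in free energy (harmonic, 1 M) above the reactant at its lowest located minimum at ωB97M-V/def2-TZVP//B3LYP-D3(BJ)/def2-SVP in the gas phase.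

And the soft vibrations? The treatment of low modes after Grimme gives each vibration an entropy between that of a harmonic oscillator and that of a free rotor, closer to the rotor the softer the vibration, while zero-point energy and enthalpy stay harmonic. That treatment delivers a 32.4 kcal/mol barrier in free energy (low modes after Grimme, 1 atm) above the reactant at its lowest located minimum at ωB97M-V/def2-TZVP//B3LYP-D3(BJ)/def2-SVP in the gas phase. Its counterpart at the other standard state is a 32.4 kcal/mol barrier in free energy (low modes after Grimme, 1 M) above the reactant at its lowest located minimum at ωB97M-V/def2-TZVP//B3LYP-D3(BJ)/def2-SVP in the gas phase.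

Where does the step lead? The path ends with a -4.8 kcal/mol reaction energy in electronic energy between the minima at the two ends of the path at ωB97M-V/def2-TZVP//B3LYP-D3(BJ)/def2-SVP in the gas phase. Its minima also show a -6.5 kcal/mol reaction energy in electronic energy between the minima at the two ends of the path at B3LYP-D3(BJ)/def2-SVP in the gas phase. The calculation records a -1.9 kcal/mol reaction energy in electronic energy between the separate, relaxed molecules of the two sides at ωB97M-V/def2-TZVP//B3LYP-D3(BJ)/def2-SVP in the gas phase. The blind forecast of -4.0 kcal/mol for the reaction energy in electronic energy between the separate, relaxed molecules of the two sides at ωB97M-V/def2-TZVP//B3LYP-D3(BJ)/def2-SVP in the gas phase was 2.1 kcal/mol too low.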